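Two new carbon-carbon bonds have to be made, and three old double bonds have to give way to one new one. On the bench sheet the diene is `Cl/[CH:2]=[CH:6]/[CH:8]=[CH2:4]` and its partner is the aldehyde `CO/[CH:1]=[CH:5]/C=O`. In the diene, C2 carries the chlorine and C4 is the bare methylene end. In the aldehyde, C1 carries the methoxy group and C5 carries the aldehyde group.

There are two ways to join these ends. In the ortho pairing, C4-C1 and C2-C5 form, and the carbons carrying chlorine and aldehyde become neighbours in the ring, as in `Cl/[CH:2]=[CH:6]/[CH:8]=[CH2:4].CO/[CH:1]=[CH:5]/C=O>>CO[C@H:1]1[CH2:4][CH:8]=[CH:6][C@@H:2](Cl)[C@@H:5]1C=O`. In the meta pairing, C4-C5 and C2-C1 form, and those two carbons have C1 between them, as in `Cl/[CH:2]=[CH:6]/[CH:8]=[CH2:4].CO/[CH:1]=[CH:5]/C=O>>CO[C@@H:1]1[C@H:2](Cl)[CH:6]=[CH:8][CH2:4][C@H:5]1C=O`. The old skeleton changes alike in both: C8-C6 rises to a double bond, while C4-C8, C6-C2 and C1-C5 each drop to a single bond. Either way the new ring has six carbons.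

Each pairing comes in an exo and an endo form. That gives four paths from the same two molecules: exo ortho, endo ortho, exo meta and endo meta. At each transition state the reacting atoms form a ring of six atoms, with the diene s-cis. Three things are open. How far has each new bond come at the transition state? How high is each barrier? Can the calculation separate the four?

A note on terms comes in here: the bond orders are of Wiberg's kind, in the IAO basis and the charges are IAO charges, at B3LYP-D3(BJ)/def2-SVP.

Begin with the ortho pairing, and with the exo form. The optimised saddle point has C4-C1 at 1.95 Å and C2-C5 at 2.49 Å at the transition state of the exo ortho path. Which of the two new bonds has come further? At the transition state of the exo ortho path, C2-C5 is less advanced than C4-C1. The same question goes to the other ortho structure, which has C4-C1 at 1.93 Å and C2-C5 at 2.54 Å at the transition state of the endo ortho path. There, at the transition state of the endo ortho path, C4-C1 is further along than C2-C5.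

Now turn to the meta pairing, where the two bonds to measure are the other pair. C4-C5 at the transition state of the exo meta path, 2.27 Å, is longer than C2-C1, 2.09 Å. In the endo form of this pairing, C4-C5 at the transition state of the endo meta path, 2.23 Å, is longer than C2-C1, 2.19 Å.

How high does each path go? What follows is electronic energy at ωB97M-V/def2-TZVP on geometries from B3LYP-D3(BJ)/def2-SVP in the gas phase wherever nothing else is named, with each barrier counted from the separated molecules. For all four paths the calculation puts it like this: in rising order of the barrier in electronic energy above the separated molecules at ωB97M-V/def2-TZVP//B3LYP-D3(BJ)/def2-SVP in the gas phase: the endo meta path, 23.5 kcal/mol, and the endo ortho path, 23.8 kcal/mol, and the exo ortho path, 24.3 kcal/mol, about the same; the exo meta path, 25.5 kcal/mol. Now set the two endo forms side by side: the barrier in electronic energy above the separated molecules at ωB97M-V/def2-TZVP//B3LYP-D3(BJ)/def2-SVP in the gas phase of the endo ortho path and that of the endo meta path lie 0.3 kcal/mol apart, which counts as about the same. On a name for the winner, the endo meta path and the endo ortho path lie too close to name a winner. The two meta forms can be set beside each other as well: the barrier in electronic energy above the separated molecules at ωB97M-V/def2-TZVP//B3LYP-D3(BJ)/def2-SVP in the gas phase of the exo meta path lies 2.0 kcal/mol above that of the endo meta path. Across the whole series, the barriers span a range of 2.0 kcal/mol between the lowest and the highest value of the barrier in electronic energy above the separated molecules at ωB97M-V/def2-TZVP//B3LYP-D3(BJ)/def2-SVP in the gas phase in the series.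

Where along the reaction does each saddle point stand? For the ortho pairing, the transition state of the exo ortho path is early, and the transition state of the endo ortho path is early. For the meta pairing, the transition state of the endo meta path is early, and the transition state of the exo meta path is central.

One more thing to read at these saddle points is the charge on C1, the carbon that carries the methoxy group. The ortho paths show a charge of 0.11 e on C1 at the transition state of the exo ortho path and a charge of 0.11 e on C1 at the transition state of the endo ortho path. The meta paths show a charge of 0.11 e on C1 at the transition state of the exo meta path and a charge of 0.10 e on C1 at the transition state of the endo meta path.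

That leaves the four products, which are `CO[C@H]1CC=C[C@@H](Cl)[C@@H]1C=O`, `CO[C@H]1CC=C[C@H](Cl)[C@@H]1C=O`, `CO[C@@H]1[C@H](Cl)C=CC[C@H]1C=O` and `CO[C@H]1[C@H](Cl)C=CC[C@@H]1C=O`, taken in the order exo ortho, endo ortho, exo meta, endo meta. Where does each stand against the starting molecules? In rising order of the reaction energy in electronic energy between the separate, relaxed molecules of the two sides at ωB97M-V/def2-TZVP//B3LYP-D3(BJ)/def2-SVP in the gas phase: the exo meta path, -38.5 kcal/mol, and the exo ortho path, -38.1 kcal/mol, and the endo ortho path, -37.9 kcal/mol, and the endo meta path, -37.5 kcal/mol, about the same.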